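I start with the ring in which the bonds change, and I read it off the drawn reaction: `CO[C:2]1=[CH:7][CH:1]=[CH:8]C1.FC[CH:9]=[O:4]>>CO[C@:2]12C[C@H:8]([CH:1]=[CH:7]1)[O:4][C@H:9]2CF`. Six atoms close that ring: C2, C7, C1, C8, O4 and C9. Four of them come from one molecule, and two come from the other.

As drawn, from left to right, this step is a hetero-Diels-Alder reaction of a diene with a heterodienophile.

I take the diene first. It is `CO[C:2]1=[CH:7][CH:1]=[CH:8]C1`, a ring of five carbons with double bonds at C2-C7 and C1-C8. C2 carries the methoxy group. A methylene carbon links C2 and C8. Now the heterodienophile. It is `[O:4]=[CH:9]CF`, and C9 carries the fluoromethyl group and a double bond to O4.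

Next I go bond by bond. Two bonds form: C2-C9 and C8-O4. C2-C7 drops to a single bond. C1-C8 drops to a single bond. C9-O4 drops to a single bond. C7-C1 gains double-bond character. The methylene carbon stays where it is, still linking C2 and C8.

So I know which bonds change. I still lack the height of the climb. What do I mean by the barrier of this one saddle point? How far does the figure move when I keep the geometries and change the level? How far does it move when I change the medium?

I fix my convention now: what follows is electronic energy at ωB97M-V/def2-TZVP on geometries from B3LYP-D3(BJ)/def2-SVP in the gas phase, with each barrier counted from the separated molecules, wherever nothing else is named. This step's numbers are for its exo transition state, which lies above the endo one. For this saddle point the calculation gives a barrier of 21.6 kcal/mol in electronic energy above the separated molecules at ωB97M-V/def2-TZVP//B3LYP-D3(BJ)/def2-SVP in the gas phase.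

That is one figure. I hold the structures still and change the method.

Side by side, one set of structures, the saddle point and the minima on both sides as optimised at B3LYP-D3(BJ)/def2-SVP, gives a barrier in electronic energy above the separated molecules in the gas phase of 16.6 kcal/mol at B3LYP-D3(BJ)/def2-SVP, 21.9 kcal/mol at M06-2X/def2-TZVP, 14.0 kcal/mol at PBE0-D3(BJ)/def2-SVP, 18.3 kcal/mol at PBE0-D3(BJ)/def2-TZVP and 21.6 kcal/mol at ωB97M-V/def2-TZVP.

Now I set three of these against the level that produced the geometries. First, with B3LYP-D3(BJ)/def2-SVP as the reference, M06-2X/def2-TZVP//B3LYP-D3(BJ)/def2-SVP gives a barrier, counted from the separated molecules, that is 5.3 kcal/mol higher, in electronic energy in the gas phase. Next, with B3LYP-D3(BJ)/def2-SVP as the reference, PBE0-D3(BJ)/def2-SVP//B3LYP-D3(BJ)/def2-SVP gives a barrier, counted from the separated molecules, that is 2.6 kcal/mol lower, in electronic energy in the gas phase. Then, with B3LYP-D3(BJ)/def2-SVP as the reference, PBE0-D3(BJ)/def2-TZVP//B3LYP-D3(BJ)/def2-SVP gives a barrier, counted from the separated molecules, that is 1.7 kcal/mol higher, in electronic energy in the gas phase.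

The surroundings come last. I take one solvent with two models, then a second solvent with the same two models.

In the first solvent, the barrier, counted from the separated molecules, rises by 1.1 kcal/mol on the way from the gas phase into a conductor-like polarizable continuum model of acetonitrile, at B3LYP-D3(BJ)/def2-SVP, in electronic energy. With the other model, the barrier, counted from the separated molecules, rises by 1.8 kcal/mol on the way from the gas phase into the SMD (solvation model based on density) continuum model of acetonitrile, at B3LYP-D3(BJ)/def2-SVP, in electronic energy.

I turn to the second solvent. Here the barrier, counted from the separated molecules, moves by 0.6 kcal/mol on the way from the gas phase into a conductor-like polarizable continuum model of toluene, at B3LYP-D3(BJ)/def2-SVP, in electronic energy: the two values count as about the same. With the other model, the barrier, counted from the separated molecules, rises by 1.4 kcal/mol on the way from the gas phase into the SMD (solvation model based on density) continuum model of toluene, at B3LYP-D3(BJ)/def2-SVP, in electronic energy.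

Where does the step lead? It leads to `CO[C@@:2]12[CH:7]=[CH:1][C@@H:8](C1)[O:4][C@H:9]2CF`, with C2-C9 and C8-O4 as its new bonds.

I find a reaction energy that comes to 1.9 kcal/mol in electronic energy between the minima at the two ends of the path at B3LYP-D3(BJ)/def2-SVP in the gas phase.

I also find a reaction energy that comes to -3.1 kcal/mol in electronic energy between the minima at the two ends of the path at ωB97M-V/def2-TZVP//B3LYP-D3(BJ)/def2-SVP in the gas phase.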